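Two reactions to keep side by side: the propyl member, `CCC[C@@:5]1(C)[CH2:4][C:8](=O)[O:3]1>>CCC[C:5](C)=[CH2:4].O=[C:8]=[O:3]`, and the 4-fluorophenyl member, `C[C@@:5]1(c2ccc(F)cc2)[CH2:4][C:8](=O)[O:3]1>>C[C:5](c1ccc(F)cc1)=[CH2:4].O=[C:8]=[O:3]`. The pair shown is made of two reactions of a single class: each time, from left to right as drawn, a loss of carbon dioxide from a beta-lactone ([2+2] cycloreversion to an alkene).

Same in both: the left-hand side is a single molecule built on a four-membered ring, and the right-hand side is two separate molecules. Reading that ring by its labels, C8 carries the carbonyl oxygen and is bonded to O3 and C4, C4 is a methylene carbon, and C5 is bonded to C4 and O3 and carries a methyl group. On the right-hand side, C8 and O3 stand in carbon dioxide, and C4 and C5 in an alkene with a methylene end at C4. Two bonds break, the same pair in both reactions: C4-C8 is lost, and C5-O3 is lost. What the right-hand side has and the left-hand side has not: C4-C5 rises to a double bond, and O3-C8 rises to a double bond. The one group that changes sits on C5. The propyl member has a propyl group there, attached through a methylene carbon; the 4-fluorophenyl member has a 4-fluorophenyl group, attached through a benzene ring carbon. So on each side the changed group stands directly on an atom whose bonds change: the ring carbon C5 on the left, the alkene carbon C5 on the right.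

The structures of reactants and products were optimised once, at B3LYP-D3(BJ)/def2-SVP, and both levels use them; a difference of 1.0 kcal/mol or less is too close to call; above that, the lower reaction energy is the more negative or less positive one; one definition serves both members: right-hand side less left-hand side, taken between the separate, relaxed molecules of the two sides; only the level changes; the reaction energies stay electronic and in the gas phase. At B3LYP-D3(BJ)/def2-SVP the propyl member shows a reaction energy of -6.1 kcal/mol, the 4-fluorophenyl member one of -8.6 kcal/mol; the 4-fluorophenyl member's reaction energy is the lower of the two, by 2.5 kcal/mol. At ωB97M-V/def2-TZVP the reaction energy of the propyl member is -5.1 kcal/mol and that of the 4-fluorophenyl member -7.1 kcal/mol: a difference of 2.0 kcal/mol, and the 4-fluorophenyl member lies lower. Subtracting the propyl member's reaction energy from the 4-fluorophenyl member's gives the energy of a formal exchange: the 4-fluorophenyl member's reaction forwards, the propyl member's backwards. From B3LYP-D3(BJ)/def2-SVP to ωB97M-V/def2-TZVP, +1.0 kcal/mol is the shift of the propyl member's reaction energy and +1.5 kcal/mol that of the 4-fluorophenyl member's; the difference was -2.5 kcal/mol and becomes -2.0 kcal/mol: a change of 0.5 kcal/mol. In this class, where 196 pairs of 106 reactions are counted, a pair's difference changes by a median of 0.5 kcal/mol, against 1.2 kcal/mol for a reaction energy alone, both as sizes; in eight pairs out of ten the change is 0.9 kcal/mol or less; 140 pairs can be ranked at B3LYP-D3(BJ)/def2-SVP, and at ωB97M-V/def2-TZVP the ranking is unchanged in 132, reversed in none and lost, as too close, in 8; the pairs counted for the class include this pair. For one more pair from the class, no correction is applied: the difference at B3LYP-D3(BJ)/def2-SVP is taken over at ωB97M-V/def2-TZVP, and eight times out of ten that misses by 0.9 kcal/mol or less; the ranking is kept in 132 of 140 ranked pairs; one reaction energy alone shifts by 1.2 kcal/mol in the median, at least double the 0.5 kcal/mol of a difference; agreement between the two settings is counted; the accuracy of either level is a separate matter. Held against that rule, this pair's difference changes by 0.5 kcal/mol, within the rule's 0.9 kcal/mol; at B3LYP-D3(BJ)/def2-SVP as at ωB97M-V/def2-TZVP, the lower reaction energy belongs to the 4-fluorophenyl member.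

How often such an estimate holds was counted on some computed cases of the class; for further cases it may hold less often.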